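Two groups frame the reacting atoms in `CCC[C@@H:3]([CH:5]=[CH2:9])[O:2][C:4](C(Cl)(Cl)Cl)=[NH:6]>>CCC/[CH:3]=[CH:5]\[CH2:9][NH:6][C:4](C(Cl)(Cl)Cl)=[O:2]`. C3 carries the propyl chain and C5, the inner carbon of a vinyl group that ends in the methylene carbon C9. O2 links C3 to C4, which bears the trichloromethyl group and is double-bonded to N6, a nitrogen with one hydrogen. Read along the chain, N6, C4, O2, C3, C5 and C9 make an open run of six atoms, and its two ends, N6 and C9, are the atoms that are bonded in the product. Setting the two sides of the drawing against each other gives the bookkeeping. N6-C9 forms and O2-C3 breaks. C4-O2 rises to a double bond, N6-C4 drops to a single bond, C3-C5 rises to a double bond and C5-C9 drops to a single bond. The step drawn here, read from left to right, is a [3,3]-sigmatropic rearrangement of an allylic imidate to an amide (the Overman type).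

At the saddle point the reacting atoms form a ring of six atoms, and its shape is a chair. That saddle point and the minima on both sides were optimised at B3LYP-D3(BJ)/def2-SVP in gas phase; every other level discussed here is a single point on those geometries. Two questions stay open at this stage. What does going to each of the other levels do to the barrier? And what value does the barrier take at each level, with the reaction energy beside it? Unless something else is named, an energy here is an electronic energy at B3LYP-D3(BJ)/def2-SVP in the gas phase and a barrier is counted from the reactant at its lowest located minimum.

The shifts come before the absolute values, taken in an order that the names of the levels suggest. B3LYP/def2-SVP shares its basis set with the geometry's own level. Set against B3LYP-D3(BJ)/def2-SVP, B3LYP/def2-SVP//B3LYP-D3(BJ)/def2-SVP raises the barrier, counted from the reactant at its lowest located minimum, by 5.0 kcal/mol; both barriers are in electronic energy in the gas phase. B3LYP-D3(BJ)/6-31G(d) carries the functional of the geometry's own level on another basis set. Set against B3LYP-D3(BJ)/def2-SVP, B3LYP-D3(BJ)/6-31G(d)//B3LYP-D3(BJ)/def2-SVP moves the barrier, counted from the reactant at its lowest located minimum, by 0.6 kcal/mol: the two values count as about the same; both barriers are in electronic energy in the gas phase. M06-2X/6-31G(d) brings another functional on that same basis set. Set against B3LYP-D3(BJ)/def2-SVP, M06-2X/6-31G(d)//B3LYP-D3(BJ)/def2-SVP raises the barrier, counted from the reactant at its lowest located minimum, by 9.0 kcal/mol; both barriers are in electronic energy in the gas phase. M06-2X/def2-TZVP keeps that functional and takes a further basis set. Set against B3LYP-D3(BJ)/def2-SVP, M06-2X/def2-TZVP//B3LYP-D3(BJ)/def2-SVP raises the barrier, counted from the reactant at its lowest located minimum, by 9.2 kcal/mol; both barriers are in electronic energy in the gas phase. One single point remains. Set against B3LYP-D3(BJ)/def2-SVP, ωB97X-D/6-311+G(d,p)//B3LYP-D3(BJ)/def2-SVP raises the barrier, counted from the reactant at its lowest located minimum, by 5.9 kcal/mol; both barriers are in electronic energy in the gas phase.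

Now the barriers themselves, in the same order of levels. In the calculation, the barrier in electronic energy above the reactant at its lowest located minimum in the gas phase, always with the saddle point and the minima on both sides as optimised at B3LYP-D3(BJ)/def2-SVP, comes to 29.6 kcal/mol at B3LYP-D3(BJ)/def2-SVP, 34.6 kcal/mol at B3LYP/def2-SVP, 29.0 kcal/mol at B3LYP-D3(BJ)/6-31G(d), 38.6 kcal/mol at M06-2X/6-31G(d), 38.8 kcal/mol at M06-2X/def2-TZVP and 35.5 kcal/mol at ωB97X-D/6-311+G(d,p).

The reaction energies remain, again level by level. For the step as a whole, the calculation yields a reaction energy that comes to -21.3 kcal/mol in electronic energy between the reactant and the product, each at its lowest located minimum at B3LYP-D3(BJ)/def2-SVP in the gas phase. The single points on those geometries open with a reaction energy that comes to -18.6 kcal/mol in electronic energy between the reactant and the product, each at its lowest located minimum at B3LYP/def2-SVP//B3LYP-D3(BJ)/def2-SVP in the gas phase. Next stands a reaction energy that comes to -19.4 kcal/mol in electronic energy between the reactant and the product, each at its lowest located minimum at B3LYP-D3(BJ)/6-31G(d)//B3LYP-D3(BJ)/def2-SVP in the gas phase. Then come a reaction energy that comes to -17.2 kcal/mol in electronic energy between the reactant and the product, each at its lowest located minimum at M06-2X/6-31G(d)//B3LYP-D3(BJ)/def2-SVP in the gas phase and a reaction energy that comes to -16.6 kcal/mol in electronic energy between the reactant and the product, each at its lowest located minimum at M06-2X/def2-TZVP//B3LYP-D3(BJ)/def2-SVP in the gas phase. The series closes with a reaction energy that comes to -20.1 kcal/mol in electronic energy between the reactant and the product, each at its lowest located minimum at ωB97X-D/6-311+G(d,p)//B3LYP-D3(BJ)/def2-SVP in the gas phase.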